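The formyl member: `CC(C)(C)[C:8]#[N+:2][N-:3]C.O=C[CH:1]=[CH2:9]>>CC(C)(C)[C:8]1=[N:2][N:3](C)[CH2:9][C@@H:1]1C=O`

The methyl member: `CC(C)(C)[C:8]#[N+:2][N-:3]C.C[CH:1]=[CH2:9]>>CC(C)(C)[C:8]1=[N:2][N:3](C)[CH2:9][C@H:1]1C`

The pair shown is made of two reactions of a single class: each time, from left to right as drawn, a 1,3-dipolar cycloaddition of a nitrile imine to an alkene.

Same in both: one left-hand molecule is the nitrile imine. C8 carries a tert-butyl group and has a triple bond to N2, and N2 is joined to N3, which carries its own methyl group. N2 has a formal positive charge and N3 a formal negative one. The other left-hand molecule is an alkene with a double bond C1-C9, and C9 is a methylene end. The right-hand side of each member is one molecule, a five-membered ring running C8, N2, N3, C9, C1, with no formal charges. Two bonds are new on the right: C8-C1 and N3-C9. C1-C9 drops to a single bond. C8-N2 is triple on the left and double on the right. No bond is gone outright. The one changed group is the one on C1: formyl in the formyl member, methyl in the methyl member. It sits directly on C1, an atom whose bonds change, on both sides: on the left on an alkene carbon, on the right on the ring carbon bonded to C8 and C9.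

Structures are not part of the comparison: reactants and products are those of B3LYP-D3(BJ)/def2-SVP, and so are the harmonic frequencies; for both members the reaction energy is taken between the separate, relaxed molecules of the two sides, right-hand side less left-hand side; the four reaction energies are computed at B3LYP-D3(BJ)/def2-SVP for the gas phase; lower means further towards the negative; at 1.0 kcal/mol or less apart, two reaction energies are too close to call; a molecule's zero-point-corrected energy takes in, beside the electronic energy, the energy that its harmonic vibrations keep at absolute zero.

The reaction energies in electronic energy are -62.5 kcal/mol (the formyl member) and -63.8 kcal/mol (the methyl member): the methyl member is lower in reaction energy by 1.3 kcal/mol.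

The formyl member has a reaction energy of -57.4 kcal/mol in the zero-point-corrected energy, the methyl member one of -58.2 kcal/mol; with a difference of 0.8 kcal/mol no lower member is named.

The difference, the methyl member's reaction energy less the formyl member's, is what a formal exchange would cost or give: the methyl member's reaction forwards together with the formyl member's backwards.

On going from electronic energy to the zero-point-corrected energy the reaction energy of the formyl member shifts by +5.1 kcal/mol, the one of the methyl member by +5.6 kcal/mol; with its sign, the difference is -1.3 kcal/mol before and -0.8 kcal/mol after the change, 0.5 kcal/mol apart.

For this class the count runs over 178 pairs, which draw on 213 reactions: this change of the kind of energy shifts a reaction energy by 5.2 kcal/mol and the difference within a pair by 0.3 kcal/mol, median sizes; in eight pairs out of ten the difference changes by at most 0.5 kcal/mol; for the 123 pairs that can be ranked in electronic energy, the ranking in the zero-point-corrected energy is the same in 117, reversed in none and too close to call in 6; this pair was itself counted for the class.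

If a further pair from the class is to be judged, take the difference in the zero-point-corrected energy to be its value in electronic energy: within 0.5 kcal/mol of that value eight times out of ten; in 117 of the 123 ranked pairs the lower member stays the same; one reaction energy alone shifts by 5.2 kcal/mol in the median, at least double the 0.3 kcal/mol of a difference; the 0.5 kcal/mol reflects how the differences scatter, not how accurate the harmonic treatment is.

This pair's own difference changes by 0.5 kcal/mol between the two settings, within the rule's 0.5 kcal/mol; in electronic energy the lower reaction energy belongs to the methyl member; in the zero-point-corrected energy the call is too close.

How often such an estimate holds was counted on some computed cases of the class; for further cases it may hold less often.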